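A first look at the structures: `CC[B:2](CC)[C@H:4]1[CH:9]=[CH:6][CH:7]=[C:8]1Br>>CC[B:2](CC)[C@@H:9]1[CH:4]=[C:8](Br)[CH:7]=[CH:6]1`. The forecaster thought at once of the boryl group with its two ethyl groups moving on to the next carbon of the ring.

The drawing supports a plain reading. The ring has five carbons. On the left, C4 is the one ring carbon without a double bond, and it carries boron. Its ring neighbours are C9 and C8, and the bromine stands on C8. The double bonds run between C9 and C6 and between C7 and C8. On the right, boron stands on C9, the double bonds run between C4 and C8 and between C6 and C7, and the bromine is still on C8. So B2-C4 breaks and B2-C9 forms, while C9-C6 and C7-C8 each drop to a single bond and C4-C8 and C6-C7 each rise to a double bond. The step drawn here, read from left to right, is a [1,5]-sigmatropic shift of a boryl group around a cyclopentadiene ring.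

The forecaster reasoned that boron would suit this move because its empty p orbital could reach the occupied pi system of the ring. At the saddle point boron should bridge C4 and C9 through two long partial bonds. Each of these should be clearly stretched beyond a normal boron-carbon single bond. The forecaster expected the two lengths to come out alike. The forecaster judged that the step would be close to thermoneutral, and it reasoned that such a bridged structure would be central. The forecaster expected a barrier comfortably below that of the analogous hydrogen shift.

Start with the bond that breaks. The optimised reactant has B2-C4 at 1.61 Å at the reactant end of the path, and the saddle point has B2-C4 at 1.79 Å at the transition state. The forecast of 2.05 Å for B2-C4 turned out 0.26 Å too long.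

Now the bond that forms. The optimised product has B2-C9 at 1.62 Å at the product end of the path, and the saddle point has B2-C9 at 1.78 Å at the transition state. The forecast of 2.05 Å for B2-C9 turned out 0.27 Å too long. B2-C9 at the transition state, 1.78 Å, and B2-C4, 1.79 Å, are about the same.

Bond orders are Wiberg bond orders in the IAO basis and charges are IAO charges, at B3LYP-D3(BJ)/def2-SVP. Boron carries 0.34 e on B2 at the reactant end of the path and 0.28 e on B2 at the transition state. The carbon that boron leaves has -0.24 e on C4 at the reactant end of the path and -0.20 e on C4 at the transition state. The carbon that receives it has -0.15 e on C9 at the reactant end of the path and -0.19 e on C9 at the transition state.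

What does the ring look like at the saddle point? The two bonds drawn single in the reactant show a bond order of 1.28 for C4-C8 and a bond order of 1.45 for C6-C7. The two bonds drawn double there show a bond order of 1.28 for C9-C6 and a bond order of 1.40 for C7-C8.

How far have the two boron bonds come? The calculation has a bond order of 0.54 for B2-C9 and a bond order of 0.52 for B2-C4. B2-C9 stands at 57% of its change in bond order, and B2-C4 stands at 48% of its change in bond order. The two forming and breaking bonds have made 52% of their change in bond order on average, with a synchronicity of 0.91 at the transition state. The blind forecast that the transition state would be central holds: this is a central transition state.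

That leaves the height of the climb. Unless something else is named, barriers are counted from the minimum at the reactant end of the path and given in electronic energy, in the gas phase, at ωB97M-V/def2-TZVP//B3LYP-D3(BJ)/def2-SVP. For this boron shift the calculation gives a barrier of 3.6 kcal/mol above the minimum at the reactant end of the path, in electronic energy at ωB97M-V/def2-TZVP//B3LYP-D3(BJ)/def2-SVP in the gas phase. The blind forecast of 13.0 kcal/mol for the barrier in electronic energy above the minimum at the reactant end of the path at ωB97M-V/def2-TZVP//B3LYP-D3(BJ)/def2-SVP in the gas phase turned out 9.4 kcal/mol too high.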